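Bonds to make and break in `C=[C:7](C/[C:1](C)=[C:6](\N)O)[OH:3]>>C=[C:7]1C[C:1]1(C)[C:6](N)(O)[OH:3]`: C7-C1 forms, C6-O3 forms, C7-O3 breaks. A class here gathers steps in which the same bonds change; in this step a carbon-carbon bond forms, a carbon-oxygen bond forms, a carbon-oxygen bond breaks and a carbon-carbon double bond becomes a single bond; its fellow members are steps that start from one molecule, from a public data set, recomputed here. For the class it counts which bonds change and which of them share an atom, nothing else in the molecule; no member has more than 10 non-hydrogen atoms. The reactant is an open chain of five carbons with a methyl branch and a carbon-carbon double bond at each end. On one side, C7 carries the hydroxyl oxygen O3 and is doubly bonded to a terminal methylene carbon. A second methylene carbon links C7 to C1. C1 carries the methyl group and is doubly bonded to C6. C6, the other end of the chain, carries an amino group and a hydroxyl group. As drawn, C7 and C1 are joined only through that linking methylene carbon, and O3 reaches C6 only along the chain. C6-C1 drops to a single bond. At the saddle point the reacting atoms C7, C1, C6 and O3 form a ring of four atoms. New in the product is a ring of three carbons: C7, C1 and the linking methylene carbon. C1 now bears four carbons, C6 and the methyl group among them. C6 now bears two hydroxyl groups, O3 among them, and the amino group. C7 now bears the terminal methylene carbon as its one group outside the ring. Barriers from the minimum at the reactant end of the path, in electronic energy, in the gas phase, on geometries optimised at B3LYP-D3(BJ)/def2-SVP. -3.0 kcal/mol: by so much this step's barrier moves from M06-2X/def2-TZVP, 85.2 kcal/mol, to ωB97M-V/def2-TZVP, 82.2 kcal/mol. The 125 steps of its class computed alike show -2.7 kcal/mol in the median for that change, eight of ten between -3.8 kcal/mol and -1.8 kcal/mol: this step lies inside that span. For a next step of this class computed alike, add the class's median to its barrier at M06-2X/def2-TZVP and allow 1.1 kcal/mol either way for the barrier at ωB97M-V/def2-TZVP: of the steps counted, eight of ten or more bear that out. Taken as it is, this step's barrier at M06-2X/def2-TZVP misses the one at ωB97M-V/def2-TZVP by 3.0 kcal/mol; once the median is added the distance is 0.3 kcal/mol (the sum: 82.5 kcal/mol): within the allowance. This step is one of the 125 steps counted.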